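`COc1ccccc1N1CCN([CH2:1][c:7]2cc[cH:8][n:10]2-[c:2]2[cH:4]ccc[c:5]2[CH3:3])CC1`

Start at the far end of the drawing, where a methoxy group sits on a benzene ring and the ring carbon beside it holds a piperazine nitrogen. Cross the piperazine to its other nitrogen, which carries a methylene, and that methylene joins C7 of a pyrrole. The pyrrole nitrogen, N10, bonds to C2 of a second benzene ring, and N10-C2 is the moving part. No bond forms or breaks: this is a rotation around the bond that joins two aromatic rings, through the plane. Next to the axis, C7 bears a methylene carbon, C8 bears a hydrogen, C5 bears a methyl group and C4 bears a hydrogen. In the flat form C7 lines up with C4, and C8 with C5. Structures and energies were computed with a neural network potential named OrbMol v2.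

The forecaster first reasoned that the methylene and the methyl pushed the rings toward a right angle at the start, with little conjugation between the pyrrole nitrogen and the benzene ring left to oppose them. A trace of residual overlap and the unequal groups were thought to hold the angle just short of square. For the passage, the forecaster saw the methylene meeting the hydrogen on C4 and the methyl meeting the hydrogen on C8, which kept the bulky groups on opposite sides, where they never collided. The pyrrole ring splayed its outer bonds away from the axis, and the forecaster therefore judged each substituent-against-hydrogen contact much milder than in a comparable biphenyl, adding a small charge for leaving the square arrangement, partly repaid by regained conjugation. Bond bending, in-plane splaying of both groups and some puckering at the axis were counted as further relief, and the piperazine arm was taken to swing its bulk out of the plane and add little. On that sum, the forecaster committed to a moderate barrier.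

Now the calculation, point by point along the path. At the saddle point the twist about N10-C2 comes to 2°; it is about 80° in the first minimum and about 85° in the second minimum. For the twist at the start the guess came to 78°, about 2° too narrow. The torsion angle C7-N10-C2-C5 measures 180° in the transition state. N10-C2 is 1.43 Å in the first minimum, 1.44 Å in the transition structure and 1.43 Å in the second minimum. The potential was trained to match ωB97M-V with def2-TZVPD. The angle C8-N10-C2 passes from 126° through 124° at the transition state to 125°. Keep the labels straight for the contacts: H1 sits on the methylene, H4 on C4, H8 on C8 and H3 on the methyl. Where C7 passes C4, H1···H4 closes to 1.93 Å at the transition state. Where C8 passes C5, the nearest approach is H8···H3 at 1.93 Å. The measure is gas-phase electronic energy, from the first minimum. The rotation crosses a 15.8 kcal/mol barrier. The barrier comes from one initial conformer. The guess for the barrier, 12.0 kcal/mol, ended up 3.8 kcal/mol too low. Counted from the start, the final form is 1.3 kcal/mol higher. The final form then faces a return barrier of 14.5 kcal/mol. A second flat form, C7 beside C5, was left out.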